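Seeing `C[C@H](C(N)=O)[N@@H+:9](Cc1ccc(NCc2ccccc2)cc1)[C@:6](Oc1ccccc1)(OC(C)(C)C)[O-:4].[O:3]=[c:10]1cccc[nH:2]1>>[OH:4][C@@:6](Oc1ccccc1)(OC(C)(C)C)[N:9]([C@H](C)C(N)=O)Cc1ccc(NCc2ccccc2)cc1.c1ccc[c:10]([OH:3])[n:2]1`, the forecaster thought at once of two protons changing partners around one cycle of atoms.

What do the structures show? In the substrate, C6 is a tetrahedral carbon bearing O4, a phenoxy group, a tert-butoxy group and N9. N9 carries a positive charge, H9, a substituted benzyl group and a carbon bearing the amide group. O4 carries a negative charge. The pyridone is a six-membered ring with H2 on N2 and O3 on C10. In the products, O4 carries the former H2, O3 carries the former H9, and neither N9 nor O4 bears a charge. O4-H2 and H9-O3 form, while N9-H9 and N2-H2 break. In kind, the step is a proton relay via 2-pyridone that turns a zwitterionic tetrahedral adduct into the neutral form.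

How high should the barrier be? The forecaster reasoned that the separated charges would be poorly stabilised in the gas phase. It argued that the alkoxide would be a powerful base next to an ammonium acid. Losing both charges was expected to be strongly downhill, even after paying for the hydroxypyridine tautomer. A step like that should have a low barrier. The forecaster assumed that only a small distortion would be needed.

Where should the two protons sit at the saddle point? The forecaster judged that the alkoxide would be the strongest base present. It reasoned that the proton on the pyridone nitrogen would be fairly acidic. H2 was expected to move first and to sit close to O4. The forecaster thought that O3 would become more basic as the pyridone gained anionic character. H9 should remain mostly on N9, with O3 reaching it across a short contact.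

Now the calculation. OrbMol v2 (a neural network potential) gave both energies and geometries. Barriers start from the starting minimum, as gas-phase electronic energy; in that minimum the molecules lie together as one complex.

What does the step cost? The two sides differ by a reaction energy of 0.7 kcal/mol, between the path's two minima, where the products lie together as one complex. At this level, and between these minima, the guess of a strongly downhill step did not hold. For the climb to the saddle point, the computation gives a barrier of 6.4 kcal/mol. The blind forecast of 3.0 kcal/mol for the barrier ended up 3.4 kcal/mol too low. One conformer and arrangement of the partners was followed, and a lower one may exist.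

What are the bonds to hydrogen like in the reactants? The computed structure has N9-H9 at 1.05 Å at the reactant end and N2-H2 at 1.03 Å at the reactant end of the path.

Where does H2 stand? On the product side, the computation returns O4-H2 measuring 1.00 Å at the end of the path. Next comes O4-H2 at 1.49 Å at the saddle. The forecast of 1.20 Å for O4-H2 proved 0.29 Å too short. On the side of N2, the same proton shows an N2-H2 distance of 1.10 Å at the saddle point. Bond orders are of Wiberg's kind, from GFN2-xTB. H2 carries an O4-H2 bond order of 0.19 in the transition structure and an N2-H2 bond order of 0.69. O3 and O4 keep their carbons with an O3-C10 bond order of 1.30 and a C6-O4 bond order of 1.23.

Where does H9 stand? On the side of N9, the computed structure has N9-H9 measuring 1.46 Å at the saddle, with an N9-H9 bond order of 0.27. On the side of O3, the bond shows an H9-O3 bond order of 0.59. The product side has H9-O3 at 0.99 Å at the product end of the path. The saddle point itself gives H9-O3 at 1.10 Å in the transition state. The forecast of 1.50 Å for H9-O3 ended up 0.40 Å too long. The potential stands in for ωB97M-V with def2-TZVPD. To agree with DFT on similar steps, the energy of the saddle point was lowered by three tenths of a kcal/mol. The electronic energies include no zero-point energy, and a hydrogen moves in this step.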